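The problem as it is set: for `[H]/N=[C:9](\[C:3]#C)[NH:1][C:6](C)=O>>C#[C:3][C:6](C)=O.N=[C:9]=[NH:1]`, how high is the barrier above the reactant, and what is the reaction energy? The answer is wanted in the following convention. The saddle point and the energies are the RGD1 data set's: electronic energies at B3LYP-D3/TZVP in the gas phase, each side as the set optimised it, each molecule on its own. The set assigned the saddle point to this reaction with a trained classifier and reports no path followed from it at a DFT level. Bond orders (Wiberg, IAO basis) and IAO charges are ours, at B3LYP-D3(BJ)/def2-SVP on the set's geometries.

I read the structures before anything else. In the reactant, N1 carries the acetyl carbon C6 and is bonded to C9. C9 also carries the alkynyl carbon C3 and an imine nitrogen. In the products, C3 sits on C6 in a ketone, and C9 keeps its two nitrogens. So I commit to the bond list. C6-C3 forms. C9-C3 breaks. N1-C6 breaks. The reacting atoms C3, C9, N1 and C6 form a ring of four atoms at the transition state.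

How costly should that be? The forecaster reasoned that the amide linkage is stiffened by conjugation with the carbonyl group. It reasoned that the link between the alkynyl carbon and the amidine carbon is short and strong, and that the new bond would not repay what is given up. The forecaster thought the small ring would force an awkward approach onto the carbonyl carbon. It expected relief only from the cumulated double bonds of one product and from the conjugation in the ketone. On the geometry, the forecaster pictured the new bond as still long, and it expected the amide bond to be stretched but not cleaved.

Now the energies. The climb comes out as a barrier above the reactant that comes to 78.6 kcal/mol. On that height: the blind forecast of 52.0 kcal/mol for the barrier lies 26.6 kcal/mol under the calculated value. For the two sides I note a reaction energy that comes to 27.1 kcal/mol. The way back has a reverse barrier above the separate products that comes to 51.5 kcal/mol.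

Next the geometry of the four-atom ring. The optimised saddle point shows C6-C3 at 1.75 Å and C9-C3 at 2.01 Å and N1-C6 at 1.69 Å at the transition state. The forecast of 2.10 Å for C6-C3 is 0.35 Å longer than the calculated value. For the amide bond, the forecast of 1.80 Å for N1-C6 is 0.11 Å longer than the calculated value and counts as a hit.

How far has each bond changed? C6-C3 stands at 59% of its change in bond order, C9-C3 stands at 68% of its change in bond order, and N1-C6 stands at 46% of its change in bond order. I place the saddle point: the saddle point is central.

In short: a barrier of 78.6 kcal/mol above the reactant at B3LYP-D3/TZVP; a reaction energy of 27.1 kcal/mol at B3LYP-D3/TZVP.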